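Reading `CC[N+:4](=[CH2:9])[O-:2].N#CC[CH:8]=[CH2:3]>>CC[N:4]1[CH2:9][C@@H:8](CC#N)[CH2:3][O:2]1`, the bonds to be made are C9-C8 and O2-C3. As drawn, from left to right, this step is a 1,3-dipolar cycloaddition of a nitrone to an alkene. The nitrone `[CH2:9]=[N+:4]([O-:2])CC` brings three atoms: C9, a methylene end double-bonded to N4; N4, which bears the ethyl group and a formal positive charge; and O2, which bears a formal negative charge. The alkene `[CH2:3]=[CH:8]CC#N` brings two atoms: C3, a methylene end, and C8, which carries one hydrogen and the cyanomethyl group. The cyano group stands one methylene away from C8. C9-N4 drops to a single bond, and C8-C3 drops to a single bond. The product `CC[N:4]1[CH2:9][C@@H:8](CC#N)[CH2:3][O:2]1` is a neutral five-membered ring that runs N4, C9, C8, C3, O2 and back to N4, with both formal charges gone. C9 is now a ring methylene on nitrogen, and C3 a ring methylene on oxygen. C8 lies between them as a stereocentre, drawn with one definite configuration. A barrier is counted from the separated molecules; a solvent model enters by single points alone, on the geometries optimised in the gas phase; barriers are told in electronic energy, at B3LYP-D3(BJ)/def2-SVP. The transition state computed for this step is the exo one; the endo one lies lower in energy. The barrier of this step is 11.4 kcal/mol in a conductor-like polarizable continuum model of acetonitrile, 10.6 kcal/mol in the SMD (solvation model based on density) continuum model of acetonitrile: the change of model shifts the barrier by -0.8 kcal/mol. Across the 513 steps counted in this class, the barrier shifts by a median of -0.6 kcal/mol, in eight of ten steps by -1.0 kcal/mol to -0.1 kcal/mol; this step belongs to those counted and lies within that span. Should a further step of the class come up, its barrier in the conductor-like model of acetonitrile less 0.6 kcal/mol stands for the one in the SMD model of acetonitrile, in most cases within 0.5 kcal/mol, the farthest that the span runs from its median; the margin is on the shift alone, not on how true either model is; at 0.5 kcal/mol the margin is over half of the median's 0.6 kcal/mol: the rule says which way the barrier shifts rather than how far. Taking this step as the case, 11.4 kcal/mol less 0.6 kcal/mol is 10.8 kcal/mol, and the calculation in the SMD model of acetonitrile has 10.6 kcal/mol, and that leaves 0.2 kcal/mol, inside the margin; had nothing been taken off, 0.8 kcal/mol would lie between the two.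

How often such an estimate holds was counted on some computed cases of the class; for further cases it may hold less often.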